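`CC[n:4]1[n:3][c:6](-c2ccc(C(C)=O)cc2)[o:8][c:7]1=O`

Student: Which atoms of this ring change their bonds in this step, and what do the molecules on each side look like?

Tutor: Start with the groups at the reacting atoms. N4 bears an ethyl group, and C6 bears a benzene ring with an acetyl group para to C6. C7, between N4 and O8, is a carbonyl carbon. N3 and O8 bear no group at all. With its labels, the step reads `CC[n:4]1[n:3][c:6](-c2ccc(C(C)=O)cc2)[o:8][c:7]1=O>>CC[N-:4][N+:3]#[C:6]c1ccc(C(C)=O)cc1.O=[C:7]=[O:8]`.

The step drawn here, read from left to right, is a loss of carbon dioxide from a 1,3,4-oxadiazol-2(3H)-one to a nitrile imine.

The left side is one neutral molecule, a five-membered ring that runs N4, N3, C6, O8, C7 and back to N4, with C6-N3 as a double bond inside the ring. The right side has two molecules. One is the nitrile imine, an open chain of N4, N3 and C6, with the ethyl group at the N4 end and the acetyl-bearing benzene ring at the C6 end. It is neutral overall, with a formal negative charge on N4 and a formal positive charge on N3. The other is carbon dioxide, made up of C7, O8 and the former carbonyl oxygen, with C7 in the middle and a double bond to each oxygen.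

Two bonds break, C6-O8 and N4-C7, and the ring opens at both places. No new pair of atoms becomes bonded. C6-N3 is a triple bond on the product side, and C7-O8 rises to a double bond.

Each reaction energy is taken between the separate, relaxed molecules of the two sides; the two levels differ in how the energy is computed, not in the structures: the geometries are those of B3LYP-D3(BJ)/def2-SVP; electronic energies in the gas phase are used throughout.

This step's reaction energy reads 49.8 kcal/mol at B3LYP-D3(BJ)/def2-SVP and 42.0 kcal/mol at B3LYP-D3(BJ)/def2-TZVP, a shift of -7.8 kcal/mol.

In this class, with 111 steps counted, the same change of level shifts the reaction energy by -7.5 kcal/mol in the median, by -7.9 kcal/mol to -6.9 kcal/mol in eight of ten; this step, one of those counted, lies inside that span.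

With a further step of this class in hand, the estimate of the reaction energy at B3LYP-D3(BJ)/def2-TZVP is the value at B3LYP-D3(BJ)/def2-SVP less 7.5 kcal/mol, with a margin of 0.6 kcal/mol (how far that span reaches from its median); the margin is on the shift between the two levels alone, not on how accurate either level is.

For this step the rule yields 49.8 kcal/mol less 7.5 kcal/mol, that is 42.3 kcal/mol; the value computed at B3LYP-D3(BJ)/def2-TZVP is 42.0 kcal/mol; the difference, 0.3 kcal/mol, is inside the margin. This step's reaction energy is better taken from ωB97M-V/def2-TZVP, which on the same geometries gives +54.5 kcal/mol.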